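In `C[BH-:5](C)[N+:4](C(F)(F)F)=[CH2:9]>>C[B:5](C)[N:4](C(F)(F)F)[CH3:9]`, H5-C9 is the bond to be made and B5-H5 the bond to be broken. As drawn, from left to right, this step is a hydride shift from boron to carbon in the Lewis adduct of a borane and an imine. The step starts from the Lewis adduct of the borane and the imine, and the B-N bond stays; the saddle point and the path are computed here for that adduct alone, in the gas phase. In the reactant, B5 carries a formal negative charge and bears two methyl groups, H5 and N4. N4 carries a formal positive charge and bears the trifluoromethyl group and B5, and it is double-bonded to C9. C9 is a methylene end with two hydrogen atoms of its own. B5 and C9 are both bonded to N4, and H5 is shared by neither of the other reacting bonds as drawn: it stands on B5 alone. C9-N4 drops to a single bond. New in the product `C[B:5](C)[N:4]([CH3:9])C(F)(F)F` is the methyl group on N4, made of C9 and H5; B5 is now three-coordinate, and both B5 and N4 are formally neutral. B3LYP-D3(BJ)/def2-SVP, gas phase, for energies, geometries and harmonic frequencies alike; in this class one molecule passes through the saddle point, and both barriers count from the reactant at its lowest located minimum. Vibrations keep half a quantum each even at absolute zero: the zero-point energy; its change on the way to the saddle point goes into the barrier. This step's barrier goes from 18.4 kcal/mol in electronic energy to 17.1 kcal/mol with zero-point energy: by -1.3 kcal/mol. 108 of this class's steps give a median correction of -1.4 kcal/mol; their middle four fifths span -1.7 kcal/mol to -0.9 kcal/mol; the step told here lies inside that range. With 1.4 kcal/mol taken off, the electronic barrier met the barrier with zero-point energy within 0.5 kcal/mol in at least four of five counted steps; the same serves for a further step of the class. 18.4 kcal/mol less 1.4 kcal/mol leaves 17.0 kcal/mol; computed: 17.1 kcal/mol; the gap, 0.1 kcal/mol, lies inside the margin.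

How often such an estimate holds was counted on some computed cases of the class; for further cases it may hold less often.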